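The question: for the step `c1(c(C)[c:8](c(C)cc1C)[O-:7])CCCCNCc1ccccc1.[Br:9][CH2:3]C=C>>C(c1c([c:8]([O:7][CH2:3]C=C)c(C)cc1C)C)CCCNCc1ccccc1.[Br-:9]`, which bonds change, what does the transition state look like, and how high does the barrier lie?

In the substrate, the negatively charged oxygen O7 sits on the ring carbon C8. Both ring carbons next to C8 bear a methyl group. A third methyl group and a four-carbon chain also stand on the ring, and the chain ends at a nitrogen bearing a benzyl group. In the allyl bromide, the methylene carbon C3 bears Br9 and a vinyl group. One bond forms, O7-C3, and one breaks, C3-Br9. As drawn, the step is a substitution of halide by an aryloxide.

One would expect an aryloxide with its charge spread into the ring to be a fairly weak attacker. The forecaster reasoned that the good leaving group and the vinyl group on C3 should both lower the barrier. The forecaster judged that the two methyl groups beside O7 would cost little. The forecaster argued that contact between the amine hydrogen and O7 might favour the reactants and that this should cost some energy at the saddle point. The forecaster expected a barrier from the balance of these effects. The forecaster reasoned that bromide would be a far more stable anion than the aryloxide and that a strong carbon-oxygen bond would form. The transition state should then lie between early and central. The forecaster expected C3-Br9 to be stretched, and it expected O7-C3 to be long compared with a finished ether bond.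

Now the geometry. The calculation returns C3-Br9 measuring 1.98 Å at the reactant end of the path and O7-C3 at 1.44 Å at the path's product end. Between these two pictures stands a structure with an O7-C3 length of 2.18 Å and C3-Br9 at 2.36 Å at the saddle. The forecast of 2.03 Å for O7-C3 ended up 0.15 Å too short. The forecast of 2.38 Å for C3-Br9 turned out 0.02 Å too long. The atoms O7, C3 and Br9 make an angle O7-C3-Br9 of 169° at the saddle point.

How far have the bonds changed? Charges and Wiberg bond orders were computed with GFN2-xTB. The same structure carries a bond order of 0.24 for O7-C3 at the transition state, a bond order of 0.51 for C3-Br9 and a bond order of 1.31 for C8-O7.

Which partner gives electrons? The substrate has given up charge at the saddle point, and the allyl bromide has taken up charge at the transition state.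

How high is the barrier? Both geometries and energies were produced by OrbMol v2, a neural network potential. Counting starts at the partners' complex, in gas-phase electronic energy, unless said otherwise. The step has a barrier of 9.2 kcal/mol. The blind guess of 11.0 kcal/mol for the barrier ended up 1.8 kcal/mol too high. The barrier rests on a single initial conformer. The potential was built to copy ωB97M-V/def2-TZVPD.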